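Bonds to make and break in `C/[CH:2]=[C:3](\C)[CH:1]=O>>C[CH2:2][C:3](C)=[C:1]=O`: C2-H1 forms and C1-H1 breaks. In this step, as in every member of its class, a carbon-hydrogen bond forms, a carbon-hydrogen bond breaks, a carbon-carbon single bond becomes a double bond and a carbon-carbon double bond becomes a single bond; the members are steps that start from one molecule, all from a public data set and recomputed here. Of a structure only the changing bonds, and which of them have an atom in common, decide on membership; 8 non-hydrogen atoms is the largest member's size. The reactant `C/[CH:2]=[C:3](\C)[CH:1]=O` is an unsaturated aldehyde of five carbons. C1 is the aldehyde carbon: it carries the oxygen through a carbon-oxygen double bond, the hydrogen H1, and a single bond to C3. C3 is an alkene carbon with a methyl group, C1 and the double bond to C2. C2 is the other alkene carbon, with one methyl group and one hydrogen of its own. As drawn, the two methyl groups stand on the same side of the double bond between C2 and C3, and C1 stands across from the methyl group on C2. C1 and C2 are not bonded to each other; both hang on C3, so H1 has to cross from one end of a chain of three carbons to the other. C3-C1 rises to a double bond and C3-C2 drops to a single bond. At the saddle point the reacting atoms form a ring of four atoms: C1, C3, C2 and H1. The product `C[CH2:2][C:3](C)=[C:1]=O` is a ketene: C1 now bears only the oxygen and C3, and C2, now with two hydrogens and its methyl group, makes an ethyl group on C3. Geometries from B3LYP-D3(BJ)/def2-SVP; on them electronic energies in the gas phase, barriers from the minimum at the reactant end of the path. This step's barrier reads 73.5 kcal/mol at M06-2X/def2-TZVP and 72.2 kcal/mol at ωB97M-V/def2-TZVP, a move by -1.3 kcal/mol. In its class, 194 steps computed alike, the same change comes to -1.3 kcal/mol in the median and to between -1.9 kcal/mol and -0.7 kcal/mol in eight of ten: this step lies inside that span. What carries over to a next step computed alike is the barrier at M06-2X/def2-TZVP plus the class's median, with an allowance of 0.6 kcal/mol, as an estimate of the barrier at ωB97M-V/def2-TZVP: in the class itself that held for eight of ten or more of the steps. This step's own barriers, 73.5 kcal/mol at M06-2X/def2-TZVP and 72.2 kcal/mol at ωB97M-V/def2-TZVP, differ by 1.3 kcal/mol; adding the median gives 72.2 kcal/mol and leaves 0.0 kcal/mol: within the allowance. This step is one of the 194 steps counted.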